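Which bonds have to be made and broken, by their atom labels, in `C[C:2](N)=[CH2:5].N=[C:1]=[CH:8][CH3:9]>>[H]/N=[C:1](/[CH:8]=[CH2:9])[C:2](C)(N)[CH3:5]`? In this step a carbon-carbon bond forms, a carbon-hydrogen bond forms, a carbon-hydrogen bond breaks, a carbon-carbon single bond becomes a double bond and two carbon-carbon double bonds become single bonds; the steps of its class, steps that start from two molecules, taken from a public data set and computed anew, all share this pattern of bonds between the same elements. The class takes in which changing bonds share an atom and leaves out all else in a structure; in size the members go up to 10 non-hydrogen atoms.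

C2-C1 and C5-H9 have to form, and C9-H9 has to break. One molecule, `[CH2:5]=[C:2](C)N`, is an enamine: C2 carries a methyl group and an amino group and is double-bonded to the methylene end C5. The other, `[CH3:9][CH:8]=[C:1]=N`, is a ketenimine: C1 stands in the middle of a cumulated chain, double-bonded on one side to an imine nitrogen that bears one hydrogen and on the other side to C8. C8 bears one hydrogen and the methyl carbon C9, and H9 is one of the three hydrogens on C9. H9 passes from C9 to C5, and C2-C5 drops to a single bond. C8-C9 rises to a double bond and C1-C8 drops to a single bond. At the saddle point the reacting atoms C1, C2, C5, H9, C9 and C8 form a ring of six atoms. The product, `[H]/N=[C:1](/[CH:8]=[CH2:9])[C:2](C)([CH3:5])N`, has a new bond from C2 to C1: C2 now bears two methyl groups, the amino group and C1, and C1 bears the imine nitrogen and a vinyl group made of C8 and C9.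

Electronic energies in the gas phase, barriers from the separated molecules; both levels on geometries from B3LYP-D3(BJ)/def2-SVP. This step's barrier is 38.0 kcal/mol at B3LYP/def2-SVP and 30.1 kcal/mol at B3LYP-D3(BJ)/def2-SVP: it moves by -7.9 kcal/mol. Over 41 steps of the class, computed alike, that change has a median of -7.9 kcal/mol; its middle eight tenths run from -9.9 kcal/mol to -6.2 kcal/mol: this step lies inside that span. To estimate the barrier at B3LYP-D3(BJ)/def2-SVP of a next step computed alike, take its barrier at B3LYP/def2-SVP, add the median of the class and keep 2.0 kcal/mol as allowance; eight of ten or more of the counted steps lay inside. Two distances for this step: 7.9 kcal/mol between its barriers at B3LYP/def2-SVP and at B3LYP-D3(BJ)/def2-SVP as they stand, 0.0 kcal/mol once the median is added (30.1 kcal/mol): the latter is within the allowance. This step is one of the 41 steps counted.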